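Look at the reactant `O=[C:3]1[CH2:8]/[C:6](=C\Cc2ccccc2)[O:9]1` before anything else. You see a four-membered ring made of C3, C8, C6 and O9. C3 carries a carbonyl oxygen outside the ring, C8 is a methylene group, and C6 carries an exocyclic double bond whose outer carbon holds a benzyl group. What has to happen? C8-C3 breaks and O9-C6 breaks. C3-O9 rises to a double bond, and C8-C6 rises to a double bond. The fragments are carbon dioxide, `O=C=O`, and the allene `C=C=CCc1ccccc1`.

What would you say from the structures alone? The forecaster reasoned that opening the small ring and releasing carbon dioxide should pull the reaction energy down. It reasoned that an allene would be a poorer product than an ordinary alkene, so the balance was expected to lie close to zero on the negative side. The forecaster thought that the benzyl group would matter little to the reacting centres. For the barrier, the forecaster argued that two single bonds would have to give way while the cumulated double bond could develop only with poor overlap, so a hard climb was expected.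

Now you need a convention for the energies: the level is ωB97M-V/def2-TZVP//B3LYP-D3(BJ)/def2-SVP in the gas phase and the energies are given in electronic energy, unless something else is named; a barrier is counted from the reactant at its lowest located minimum. The saddle point of this fragmentation stands at a 50.8 kcal/mol barrier in electronic energy above the reactant at its lowest located minimum at ωB97M-V/def2-TZVP//B3LYP-D3(BJ)/def2-SVP in the gas phase. On that climb, the blind forecast of 49.0 kcal/mol for the barrier in electronic energy above the reactant at its lowest located minimum at ωB97M-V/def2-TZVP//B3LYP-D3(BJ)/def2-SVP in the gas phase came out 1.8 kcal/mol too low, which counts as a hit. The blind forecast of -4.0 kcal/mol for the reaction energy in electronic energy between the separate, relaxed molecules of the two sides at ωB97M-V/def2-TZVP//B3LYP-D3(BJ)/def2-SVP in the gas phase came out 5.3 kcal/mol too low.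

Which other numbers describe the same saddle point? Start with the kind of energy. With vibrations at their ground level, going from electronic energy to electronic energy with zero-point energy at B3LYP-D3(BJ)/def2-SVP in the gas phase lowers the barrier, counted from the reactant at its lowest located minimum, by 3.1 kcal/mol. The enthalpy of activation is the heat content of the saddle point minus that of the reactant, thermal terms included. Here the calculation finds a 48.3 kcal/mol barrier in enthalpy above the reactant at its lowest located minimum at ωB97M-V/def2-TZVP//B3LYP-D3(BJ)/def2-SVP in the gas phase. The harmonic treatment then yields a 46.8 kcal/mol barrier in free energy (harmonic, 1 atm) above the reactant at its lowest located minimum at ωB97M-V/def2-TZVP//B3LYP-D3(BJ)/def2-SVP in the gas phase. Once the low modes are treated after Grimme and the standard state is changed, you arrive at a 47.2 kcal/mol barrier in free energy (low modes after Grimme, 1 M) above the reactant at its lowest located minimum at ωB97M-V/def2-TZVP//B3LYP-D3(BJ)/def2-SVP in the gas phase.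

And what do other levels say on the same geometries? Side by side, the barrier in electronic energy above the reactant at its lowest located minimum in the gas phase, always with the saddle point and the minima on both sides as optimised at B3LYP-D3(BJ)/def2-SVP, comes to 47.5 kcal/mol at B3LYP-D3(BJ)/def2-SVP, 51.2 kcal/mol at M06-2X/6-311+G(d,p), 49.8 kcal/mol at ωB97X-D/6-311+G(d,p) and 50.8 kcal/mol at ωB97M-V/def2-TZVP. Against the level of the geometry itself, in electronic energy in the gas phase, the change from B3LYP-D3(BJ)/def2-SVP to M06-2X/6-311+G(d,p)//B3LYP-D3(BJ)/def2-SVP raises the barrier, counted from the reactant at its lowest located minimum, by 3.7 kcal/mol. For the remaining functional, in electronic energy in the gas phase, the change from B3LYP-D3(BJ)/def2-SVP to ωB97X-D/6-311+G(d,p)//B3LYP-D3(BJ)/def2-SVP raises the barrier, counted from the reactant at its lowest located minimum, by 2.4 kcal/mol.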